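`COC/[CH:8]=[S+:1]/[O-:7].COC(=O)[C:5]#[C:3]C(F)(F)F`

The ring in which the bonds change has five atoms: C8, S1, O7, C3 and C5. The step as drawn is `COC/[CH:8]=[S+:1]/[O-:7].COC(=O)[C:5]#[C:3]C(F)(F)F>>COC[C@H:8]1[S:1][O:7][C:3](C(F)(F)F)=[C:5]1C(=O)OC`. As drawn, from left to right, this step is a 1,3-dipolar cycloaddition of a sulfine (a thiocarbonyl oxide) to an alkyne.

Which bonds change? C8 bears a methoxymethyl group, C5 the ester group and C3 the trifluoromethyl group. Two bonds form, C8-C5 and O7-C3. C8-S1 drops to a single bond, and C5-C3 drops to a double bond. S1 and O7 stay joined in the new ring.

One saddle point can be quoted as several numbers. Which kind of energy does each number carry, and from where is it counted?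

How high is the saddle point? Throughout, the level is ωB97M-V/def2-TZVP//B3LYP-D3(BJ)/def2-SVP in the gas phase and the energies are given in electronic energy, unless something else is named; a barrier is counted from the separated molecules. The step has a barrier in electronic energy above the separated molecules at ωB97M-V/def2-TZVP//B3LYP-D3(BJ)/def2-SVP in the gas phase that comes to 11.9 kcal/mol.

What do the nuclear motions bring? Zero-point energy is the vibrational energy that a molecule keeps even in its vibrational ground state. With it, the calculation finds a barrier in electronic energy with zero-point energy above the separated molecules at ωB97M-V/def2-TZVP//B3LYP-D3(BJ)/def2-SVP in the gas phase that comes to 12.6 kcal/mol. Going from electronic energy to electronic energy with zero-point energy at B3LYP-D3(BJ)/def2-SVP in the gas phase moves the barrier, counted from the separated molecules, by 0.7 kcal/mol, which counts as about the same. Enthalpy comes next, with a barrier in enthalpy above the separated molecules at ωB97M-V/def2-TZVP//B3LYP-D3(BJ)/def2-SVP in the gas phase that comes to 12.2 kcal/mol.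

And the free energy? Here the step shows a barrier in free energy (harmonic, 1 atm) above the separated molecules at ωB97M-V/def2-TZVP//B3LYP-D3(BJ)/def2-SVP in the gas phase that comes to 27.6 kcal/mol. Going from electronic energy to free energy (harmonic, 1 atm) at B3LYP-D3(BJ)/def2-SVP in the gas phase raises the barrier, counted from the separated molecules, by 15.6 kcal/mol. Treating the low modes after Grimme, the saddle point stands at a barrier in free energy (low modes after Grimme, 1 atm) above the separated molecules at ωB97M-V/def2-TZVP//B3LYP-D3(BJ)/def2-SVP in the gas phase that comes to 27.7 kcal/mol.

What does the standard state do? Under the harmonic treatment the step carries a barrier in free energy (harmonic, 1 M) above the separated molecules at ωB97M-V/def2-TZVP//B3LYP-D3(BJ)/def2-SVP in the gas phase that comes to 25.7 kcal/mol. With the low modes after Grimme it carries a barrier in free energy (low modes after Grimme, 1 M) above the separated molecules at ωB97M-V/def2-TZVP//B3LYP-D3(BJ)/def2-SVP in the gas phase that comes to 25.8 kcal/mol.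

From where is the barrier counted? In electronic energy a second count yields a barrier in electronic energy above the complex of the two partners at ωB97M-V/def2-TZVP//B3LYP-D3(BJ)/def2-SVP in the gas phase that comes to 15.9 kcal/mol. In free energy it yields a barrier in free energy (harmonic, 1 atm) above the complex of the two partners at ωB97M-V/def2-TZVP//B3LYP-D3(BJ)/def2-SVP in the gas phase that comes to 18.9 kcal/mol.

How far apart do the two zeros lie? Counted from the complex of the two partners the barrier in electronic energy at B3LYP-D3(BJ)/def2-SVP in the gas phase is 8.8 kcal/mol higher than counted from the separated molecules. The depth of the complex is no sharp number here: in a double-zeta basis close partners borrow each other's basis functions, and that lowers both the complex and the transition state by a few kcal/mol against the separated molecules.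

Where does the step lead? The path shows a -65.1 kcal/mol reaction energy in electronic energy between the minima at the two ends of the path at B3LYP-D3(BJ)/def2-SVP in the gas phase. It also has a -55.6 kcal/mol reaction energy in electronic energy between the minima at the two ends of the path at ωB97M-V/def2-TZVP//B3LYP-D3(BJ)/def2-SVP in the gas phase.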